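How high is the barrier when these two ring systems turn past each other? `[cH:1]1cccc2[c:10]1[c:8](-[c:3]1[cH:5]c3ccc(cc3n[c:6]1[NH2:7])N(C)C)[cH:4]o2` A quinoline carries a dimethylamino group on its benzene ring and an amino group at C6, and its C3 holds a benzofuran through C8. The moving part is the C8-C3 bond, and start and end are drawn alike. What happens here is a biaryl-type turn through the plane. Next to the axis, C10 belongs to a fused ring, C4 bears a hydrogen, C6 bears an amino group and C5 bears a hydrogen. Going through the plane brings C10 past C5 and C4 past C6. The neural network potential OrbMol v2 yielded energies and structures.

The forecaster began from the pull of the two conjugated rings towards flatness and judged that the ortho contacts would outweigh it. In the flat form H1 would press against H5, a hydrogen contact like the one in a phenylnaphthalene but softened by the geometry of the furan ring, while H4 would press against the amino nitrogen on C6 and its hydrogens. The forecaster thought the amino group could relieve that second contact by pyramidalising and turning its lone pair towards H4, which sits next to the ring oxygen and is slightly acidic. Bond-angle splaying, slight ring buckling and some recovered conjugation were counted as further relief. That led to a moderate barrier, clearly below that of a doubly hindered biaryl, with this passage taken as the easier one, as the other would push H1 into the amino group. At the start the rings were pictured as well twisted, with an amino hydrogen leaning towards the electron cloud of the furan ring.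

Geometry first. At the saddle point the angle between the two ring planes comes to 10°; it is about 45° before the turn and about 45° after the turn. The guess for the twist at the start, 50°, lay about 5° too wide. The dihedral angle C10-C8-C3-C6 is 168° at the transition state. Where C10 passes C5, H1···H5 closes to 1.86 Å in the transition structure. Where C4 passes C6, the nearest approach is H4···H7 at 1.90 Å. C8-C3 is 1.47 Å before the turn, 1.48 Å at the saddle point and 1.47 Å after the turn. The angle C8-C3-C5 is 121° at all three points. The measure is gas-phase electronic energy, from the first minimum, if nothing else is said. The turn needs a climb of 6.1 kcal/mol in electronic energy to the saddle point, and it carries a barrier of 7.1 kcal/mol in free energy at 298 K, low modes after Grimme. One starting conformer stands behind the barrier. For the barrier in electronic energy the forecast came to 5.5 kcal/mol, 0.6 kcal/mol too low. The potential was built to copy ωB97M-V with def2-TZVPD. The end lies at 0.0 kcal/mol in electronic energy against the start, which counts as level. In free energy at 298 K the end lies at 0.0 kcal/mol against the start. The passage with C10 facing C6 was not computed.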